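The reactant `N[CH:7]([CH:1]=O)[CH:2](O)[CH3:3]` is an open chain of four carbon atoms, bonded in the sequence C1, C7, C2, C3. C1 is the carbon of an aldehyde group: it bears one hydrogen and a double bond to oxygen. C7, its neighbour, bears an amino group and one hydrogen. C2, next along the chain, bears a hydroxyl group and one hydrogen, and C3 is the carbon of the methyl group at the end of the chain. Each of C1, C7 and C2 carries oxygen or nitrogen; C3 carries neither. The reaction as drawn is `N[CH:7]([CH:1]=O)[CH:2](O)[CH3:3]>>N/[CH:7]=[CH:2]/O.O=[CH:1][CH3:3]`. Its class: steps of two public data sets, computed anew, in which bonds between the same elements form, break and change their order in the same pattern. Two carbon-carbon bonds of the chain break, C2-C3 and C7-C1. One carbon-carbon bond forms, C3-C1, and C2-C7 rises to a double bond. The methyl carbon C3 is bonded to C2 in the reactant and to C1 in the product. The bonds to hydrogen, the amino nitrogen and the hydroxyl oxygen stay as drawn, and the aldehyde group keeps its double bond to oxygen. One reactant gives two molecules. In `O=[CH:1][CH3:3]`, acetaldehyde, C1 now bears the methyl group. In `N/[CH:7]=[CH:2]/O`, C7 and C2 are joined by the new double bond, with the amino group on C7 and the hydroxyl group on C2 drawn on opposite sides of it. At the saddle point the reacting atoms C1, C7, C2 and C3 form a ring of four atoms. Barriers from the minimum at the reactant end of the path, in electronic energy, in the gas phase, on geometries optimised at B3LYP-D3(BJ)/def2-SVP. Between B3LYP/def2-SVP and B3LYP-D3(BJ)/def2-SVP this step's barrier moves by -0.3 kcal/mol: from 79.7 kcal/mol to 79.4 kcal/mol. Of its class 413 steps are computed alike: for them that move has a median of -0.5 kcal/mol, and eight of ten lie between -1.3 kcal/mol and +0.1 kcal/mol: this step lies inside that span. A small median move, -0.5 kcal/mol: what counts on a next step of this class computed alike is the allowance, 0.8 kcal/mol around the barrier at B3LYP/def2-SVP with the median added: it held in eight of ten or more of these steps. For this step too the sum came within the allowance: 79.2 kcal/mol, 0.2 kcal/mol from its barrier at B3LYP-D3(BJ)/def2-SVP; with nothing added the two barriers lie 0.3 kcal/mol apart; this step is one of the 413 steps counted.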